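The bonds that form and break here belong to a ruthenium pincer hydride complex and a fused pyridine ketone: `c1ccc(COc2ccc3c(n2)OCC[C:2]3=[O:3])cc1.[RuH2:1]<-1<-2(<-[C-]#[O+])<-[P](C(C)C)(C(C)C)CC[NH:4]2CC[P]1(C(C)C)C(C)C>>c1ccc(COc2ccc3c(n2)OCC[C@H:2]3[O-:3])cc1.[RuH+:1]<-1<-2(<-[P](C(C)C)(CC[NH:4]1CC[P]2(C(C)C)C(C)C)C(C)C)<-[C-]#[O+]`. By the drawing, C2-H1 forms while Ru1-H1 breaks. The step is a hydride transfer from ruthenium to a carbonyl carbon, which gives an ion pair. An arrow in the drawing is a bond whose two electrons come from the ligand. Both energies and geometries were obtained with OrbMol v2, which is a neural network potential. At the start Ru1 holds carbon monoxide and an amine pincer with two diisopropylphosphino arms. Beside H1, Ru1 bears a further hydride, and N4 carries H4. C2 sits in a ring fused to the pyridine, a ring that also holds an ether oxygen, and O3 is the carbonyl oxygen on C2. The pyridine also carries a benzyloxy group. This is one step of the cycle, from a complex taken as formed. At the start the two molecules lie together as a single complex.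

The forecaster saw the structures, the type of step, the method and a remark on the start, but no number. The forecaster reasoned that H1 sat across from the other hydride, a very strong donor, and judged it unusually hydridic and weakly held. It noted that carbon monoxide, opposite N4, took up some electron density, yet it expected the electron-rich phosphine arms to keep the metal a good donor. It regarded C2 as activated by the electron-poor fused pyridine, with the benzyloxy and ring oxygens tempering that pull, and it judged that the isopropyl groups added only modest crowding. It took N4-H4 as the decisive feature, reasoning that a hydrogen bond to O3 would hold the carbonyl in place and strengthen as charge built on O3, offsetting much of the cost of separating charge in the gas phase. From this it expected a low barrier, counted from a start that might already contain the contact. It judged the final ion pair somewhat uphill, with the cost held down by the tight contact and by the remaining hydride, which stabilised the open site. It therefore reasoned that the saddle point would be somewhat late yet fairly loose, with C2-H1 well above a finished bond and Ru1-H1 stretched.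

In the calculation, at the top of the barrier C2-H1 measures 1.57 Å, and at the top of the barrier Ru1-H1 measures 1.78 Å. The guess for C2-H1 in the transition state, 1.55 Å, came out 0.02 Å too short. On Ru1-H1 in the transition structure the forecaster named 1.84 Å, which is 0.06 Å too long. At the top of the barrier O3-C2 comes to 1.26 Å, and at the top of the barrier the angle Ru1-H1-C2 comes to 145°. At the top of the barrier Ru1-N4 stands at 2.18 Å. On the amine side, O3···H4 stands at 1.92 Å at the top of the barrier, and N4-H4 is 1.03 Å at the top of the barrier. The angle N4-H4-O3 measures 149° at the top of the barrier. Bond lengths at the start and the end are left out, as too few were checked. Though it is not drawn, at the end H1 is still held by Ru1 as well. H4 stays on N4, and at the end it holds O3 in an ion pair, and its own move was not followed.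

OrbMol v2 aims to copy ωB97M-V/def2-TZVPD, and a small network taught at this level on like steps corrected the electronic energies. Zero-point energy is not part of the electronic energies, while a hydrogen moves in this step. Barriers are counted from the starting form, as gas-phase electronic energy. The move of H1 passes over an activation barrier of 10.7 kcal/mol. A single conformer and arrangement of the partners was followed, and a lower one is not ruled out. The guess for the barrier, 9.0 kcal/mol, lay 1.7 kcal/mol too low. The step ends 8.0 kcal/mol above its start. The forecast of 5.0 kcal/mol for end minus start came out 3.0 kcal/mol too low. The final form faces a return barrier of 2.7 kcal/mol. One barrier of the step, forward or back, lies near the error of the method.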